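The forecaster's first thought on seeing the structures: both molecules would have to bend. I write the step down before going on: `COC[N:1]=[N+:9]=[N-:3].Brc1ccc([C:8]#[CH:2])cc1>>COC[n:1]1[n:9][n:3][cH:2][c:8]1-c1ccc(Br)cc1`. As drawn, from left to right, this step is a 1,3-dipolar cycloaddition of an azide to an alkyne. Partner A is `COC[N:1]=[N+:9]=[N-:3]`, which bears N1, N3 and N9, and partner B is `[CH:2]#[C:8]c1ccc(Br)cc1`, which bears C2 and C8. I read the drawing atom by atom. N1 carries the methoxymethyl group. C8 carries the bromophenyl group. C2 carries a hydrogen. N1 forms a new bond to C8, and N3 forms a new bond to C2. N9 ends up in the ring between N1 and N3. C2 and C8 complete it, so the ring has five atoms.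

Back to the forecast, step by step. The forecaster reasoned that partner A would bend out of its line and that partner B would bend as well. It thought the two pi systems were poorly matched in energy. It expected the methoxymethyl group and the bromophenyl group to change the barrier by a small amount. It expected a barrier close to that of a plain azide with a plain terminal alkyne. Then the bonds. The forecaster mistook N3 for the more nucleophilic end of partner A, which in an azide is the substituted nitrogen, and reasoned that C2 would be the more electrophilic end of partner B. It expected N3-C2 to be the shorter forming bond, and it expected N1-C8 to be the longer one. Then the position of the saddle point. The forecaster reasoned that the step would release energy and that it would still need a real climb. It concluded that the transition state should sit midway along the path.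

Now the calculation. I fix the convention: unless something else is named, an energy here is an electronic energy at ωB97M-V/def2-TZVP on geometries from B3LYP-D3(BJ)/def2-SVP in the gas phase and a barrier is counted from the separated molecules. I take the two ends of the step. The calculation assigns it a -74.7 kcal/mol reaction energy between the separate, relaxed molecules of the two sides, in electronic energy at ωB97M-V/def2-TZVP//B3LYP-D3(BJ)/def2-SVP in the gas phase.

Now the climb. One figure comes from the geometry method alone: a 12.0 kcal/mol barrier above the separated molecules, in electronic energy at B3LYP-D3(BJ)/def2-SVP in the gas phase. The next figure is the one I commit to: a 17.8 kcal/mol barrier above the separated molecules, in electronic energy at ωB97M-V/def2-TZVP//B3LYP-D3(BJ)/def2-SVP in the gas phase. The blind forecast of 28.0 kcal/mol for the barrier in electronic energy above the separated molecules at ωB97M-V/def2-TZVP//B3LYP-D3(BJ)/def2-SVP in the gas phase came out 10.2 kcal/mol too high.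

What does each partner pay in distortion? The electronic distortion energy of partner A at B3LYP-D3(BJ)/def2-SVP in the gas phase, 19.0 kcal/mol, is larger than that of partner B, 8.5 kcal/mol. Against that stands an electronic interaction energy of -15.4 kcal/mol between the two distorted partners at the transition state at B3LYP-D3(BJ)/def2-SVP in the gas phase.

I move to the geometry. The transition state has a single imaginary frequency of 435i cm-1. The optimised structure has N1-C8 measuring 2.24 Å at the transition state. The forecast of 2.28 Å for N1-C8 came out 0.04 Å too long, which counts as a hit. The other forming bond comes to N3-C2 measuring 2.12 Å. The forecast of 2.15 Å for N3-C2 came out 0.03 Å too long, which counts as a hit. For scale, the ring has N1-C8 measuring 1.37 Å at the product end of the path and N3-C2 measuring 1.36 Å.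

How far have the bonds come? I need one definition: by bond order is meant the Wiberg bond order in the IAO basis, by charge the IAO charge, at B3LYP-D3(BJ)/def2-SVP. The forming bonds stand at a bond order of 0.25 for N1-C8 at the transition state and a bond order of 0.33 for N3-C2. The three other ring bonds on my list stand at a bond order of 1.45 for N1-N9, a bond order of 2.12 for N9-N3 and a bond order of 2.48 for C8-C2. I put the forming bonds on a scale. N1-C8 has covered 20% of the way to its product bond order. N3-C2 has covered 25% of the way to its product bond order. The two forming bonds have made 22% of their change in bond order on average. The blind forecast that the transition state would be central does not hold: the saddle point is early.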